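How far along its path does the saddle point of this step lie, and does the step go with others of its class?

Let us start with the structures, since everything else hangs on them. Take the reaction as drawn: `FC(F)[C:8]#[N+:4][S-:3].C[C:5](C)=[CH:1]CC#N>>C[C:5]1(C)[S:3][N:4]=[C:8](C(F)F)[C@H:1]1CC#N`. Look at what sits on each reacting atom. In the left-hand molecule, `FC(F)[C:8]#[N+:4][S-:3]`, three reacting atoms form a chain: S3 is bonded to N4, and N4 is triple-bonded to C8. N4 carries a formal plus charge and S3 a formal minus charge. Neither N4 nor S3 bears any further group. C8 bears a difluoromethyl group, whose carbon holds two fluorines and one hydrogen. In the other molecule, `C[C:5](C)=[CH:1]CC#N`, C5 and C1 are the two ends of the carbon-carbon double bond. C5 bears two methyl groups and no hydrogen. C1 bears one hydrogen and a cyanomethyl group, a methylene carrying a cyano group, and that cyano group stays as it is from one side of the arrow to the other.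

The step drawn here, read from left to right, is a 1,3-dipolar cycloaddition of a nitrile sulfide to an alkene.

Now follow the labels across the arrow. C8 and C1 are joined: C8-C1 is a new bond. S3 and C5 are joined as well: S3-C5 is a new bond, formed in the same step. That makes two bonds that form, and none that breaks as drawn. C8-N4 drops to a double bond, and C1-C5 drops to a single bond. The product, `C[C:5]1(C)[S:3][N:4]=[C:8](C(F)F)[C@H:1]1CC#N`, is a five-membered ring of one sulfur, one nitrogen and three carbons, and it has no formal charges. In that ring, C5 holds its two methyl groups and is bonded to S3 and C1. C1 holds its hydrogen and cyanomethyl group and is drawn as a stereocentre. C8 keeps the difluoromethyl group and is double-bonded to N4. The calculation followed the path of these atoms from the saddle point down to both ends.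

Counted from the complex of the two partners, the energies are electronic, at B3LYP-D3(BJ)/def2-SVP in the gas phase; how far a bond has come is measured by the share made of its change in Wiberg bond order from end to end of the path. This step's barrier is 10.1 kcal/mol and its reaction energy -42.4 kcal/mol. The saddle point has C8-C1 at 2.23 Å (bond order 0.27) and S3-C5 at 2.96 Å (bond order 0.19). 24%: so far, on the mean, the two forming bonds have come at the saddle point; over 410 steps of the class, computed alike, the median is 27%, and the middle eight tenths run from 22% to 32%: this step lies inside that span. Of these steps the half with a reaction energy of -33.6 kcal/mol or under has its saddle points at a median of 26%, the other half at 29%: in this class the bonds have come less far at the saddle points of the more downhill steps; this step is of the more downhill half. Three classes, computed alike and ordered by their median reaction energies, each with that median and, behind it, the median of how far the bonds have come at its saddle points: this step's own class, 410 steps: -33.6 kcal/mol, 27%; 45 steps of the kind a 1,3-dipolar cycloaddition of an azimine to an alkene: -26.9 kcal/mol, 39%; 382 steps of the kind an azide-tetrazole ring closure: +0.9 kcal/mol, 36%. In this step's class the bonds have come within 5 points of the class's median in eight of ten or more of the steps: so much to allow for on a next step of the class; less far the more downhill that next step is. B3LYP-D3(BJ)/def2-SVP puts this step's reaction energy too high: on the same geometries ωB97M-V/def2-TZVP gives -52.3 kcal/mol. At ωB97M-V/def2-TZVP the median reaction energy for this step's class would be about -44 kcal/mol in place of -33.6 kcal/mol. At ωB97M-V/def2-TZVP the median reaction energy for the azide-tetrazole ring closure would be about -5 kcal/mol in place of +0.9 kcal/mol, so over half of the steps counted for it are downhill, not uphill.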